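The groups at the reacting atoms can be read from the drawing itself: `COc1ccc([C:3]#[CH:6])cc1.C1CO[BH:4]O1>>COc1ccc([C:3](=[CH2:6])[B:4]2OCCO2)cc1`. The step drawn here, read from left to right, is a hydroboration of an alkyne by a free monomeric borane, boron and hydrogen adding to one side over four centres. Four atoms matter here: C3 and C6 in the alkyne, B4 and its hydrogen, called H4, in the borane. C3 and C6 are joined by a triple bond. C3 carries a benzene ring directly, with no atom between carbon and ring, and C6 carries one hydrogen and ends the chain. The two alkyne carbons thus differ as drawn: one is substituted by the ring, the other is terminal. The benzene ring has a second substituent, a methoxy group, at the para position with respect to the alkyne. The borane is cyclic. Its ring has five members: one boron, two oxygens and two carbons, and the two carbons form an ethylene bridge between the oxygens. B4 has three neighbours, the two ring oxygens and H4. Neither molecule carries a formal charge. The boron and the hydrogen that add to the alkyne come from one and the same bond, B4-H4, and this bond breaks. C3-B4 forms, joining boron to the ring-bearing carbon, and C6-H4 forms at the terminal carbon. C3-C6 is a triple bond on the left of the drawing and a double bond on the right. In the product, C3 bears the benzene ring and B4, C6 is a methylene end bearing the former H4 and its original hydrogen, and B4 bears C3 in place of H4. One level throughout, B3LYP-D3(BJ)/def2-SVP, geometries and harmonic frequencies included; 298.15 K, ideal gases at 1 atm each; in this class two molecules meet at the saddle point; each barrier is taken from the separated molecules. The Gibbs free energy of activation is the electronic barrier plus the changes in zero-point energy and thermal enthalpy, plus the entropy term, which is minus the temperature times the change in entropy. +12.7 kcal/mol: that is the correction of this step, whose barrier is 30.2 kcal/mol in electronic energy and 42.9 kcal/mol in free energy. At the saddle point the two partners travel and tumble as one body; the free motion that is lost shows in the entropy term, +13.0 kcal/mol by itself. Four in five corrections among 126 counted steps of this class fall between +11.2 kcal/mol and +14.2 kcal/mol; the median is +12.8 kcal/mol; the step told here lies inside that range. Expect a further step's barrier in free energy to be its electronic barrier plus 12.8 kcal/mol, with a margin of 1.6 kcal/mol, as in at least four of five counted steps of the class. Here: 43.0 kcal/mol by the sum, 42.9 kcal/mol by the calculation: 0.1 kcal/mol apart, inside the margin.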